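In `C[Si](C)(C)C/[C:6]([CH-:7][N+:8]#[C:3]C)=[N:9]\C>>C[Si](C)(C)C[c:6]1[cH:7][n:8][c:3](C)[n:9]1C`, a trimethylsilylmethyl group sits on C6, one methyl group sits on C3 and another on N9. C7 carries one hydrogen and the formal negative charge, and N8 carries the formal positive charge. C3 is joined to N8 by a triple bond and has no bond to N9, which is joined to C6 by a double bond.

The step drawn here, read from left to right, is a ring closure of a C-imidoyl nitrile ylide to an imidazole.

Which bonds must change on the way across? C3-N9 forms. C6-N9 drops to a single bond, and C7-C6 gains double-bond character. C3-N8 starts as a triple bond and ends as a bond of the ring.

How high is the barrier of this closure, and is there one number to give for it? An energy needs a convention before it can be quoted: energies are given in electronic energy at ωB97M-V/def2-TZVP//B3LYP-D3(BJ)/def2-SVP in the gas phase, unless something else is named, and a barrier is counted from the reactant at its lowest located minimum. On that footing, the climb to the saddle point comes out as a 2.3 kcal/mol barrier in electronic energy above the reactant at its lowest located minimum at ωB97M-V/def2-TZVP//B3LYP-D3(BJ)/def2-SVP in the gas phase.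

From where else can the count start? The minimum at the reactant end of the path is a starting point of its own. The same saddle point then carries a 1.1 kcal/mol barrier in electronic energy above the minimum at the reactant end of the path at ωB97M-V/def2-TZVP//B3LYP-D3(BJ)/def2-SVP in the gas phase.

What do other levels give on unchanged structures? Here, keeping the structures of the saddle point and of the minima on both sides as B3LYP-D3(BJ)/def2-SVP gave them, the barrier in electronic energy above the reactant at its lowest located minimum in the gas phase is 2.8 kcal/mol at B3LYP-D3(BJ)/def2-SVP, 2.7 kcal/mol at PBE0-D3(BJ)/def2-SVP, 3.3 kcal/mol at PBE0-D3(BJ)/def2-TZVP, 3.0 kcal/mol at ωB97X-D/def2-TZVP and 2.3 kcal/mol at ωB97M-V/def2-TZVP.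

How far does each of these levels stand from the level of the geometry? With the basis set kept, in electronic energy in the gas phase, the change from B3LYP-D3(BJ)/def2-SVP to PBE0-D3(BJ)/def2-SVP//B3LYP-D3(BJ)/def2-SVP moves the barrier, counted from the reactant at its lowest located minimum, by 0.1 kcal/mol, which counts as about the same. With a new basis set as well, in electronic energy in the gas phase, the change from B3LYP-D3(BJ)/def2-SVP to PBE0-D3(BJ)/def2-TZVP//B3LYP-D3(BJ)/def2-SVP moves the barrier, counted from the reactant at its lowest located minimum, by 0.5 kcal/mol, which counts as about the same. For the remaining comparison, in electronic energy in the gas phase, the change from B3LYP-D3(BJ)/def2-SVP to ωB97X-D/def2-TZVP//B3LYP-D3(BJ)/def2-SVP moves the barrier, counted from the reactant at its lowest located minimum, by 0.2 kcal/mol, which counts as about the same.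

What does a surrounding continuum do to the same barrier? With one model, going from the gas phase to a conductor-like polarizable continuum model of acetonitrile at B3LYP-D3(BJ)/def2-SVP, in electronic energy, moves the barrier, counted from the reactant at its lowest located minimum, by 0.9 kcal/mol, which counts as about the same. Next comes the second model of that solvent: going from the gas phase to the SMD (solvation model based on density) continuum model of acetonitrile at B3LYP-D3(BJ)/def2-SVP, in electronic energy, moves the barrier, counted from the reactant at its lowest located minimum, by 0.8 kcal/mol, which counts as about the same.

And the other solvent? With its first model, going from the gas phase to a conductor-like polarizable continuum model of toluene at B3LYP-D3(BJ)/def2-SVP, in electronic energy, moves the barrier, counted from the reactant at its lowest located minimum, by 0.5 kcal/mol, which counts as about the same. With its second, going from the gas phase to the SMD (solvation model based on density) continuum model of toluene at B3LYP-D3(BJ)/def2-SVP, in electronic energy, moves the barrier, counted from the reactant at its lowest located minimum, by 0.3 kcal/mol, which counts as about the same.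

Where does the step lead? The product `Cc1ncc(C[Si](C)(C)C)n1C` holds a five-membered ring, with the trimethylsilylmethyl group and both methyl groups still in place.

The step has a -60.5 kcal/mol reaction energy in electronic energy between the minima at the two ends of the path at B3LYP-D3(BJ)/def2-SVP in the gas phase.

It has a -66.7 kcal/mol reaction energy in electronic energy between the minima at the two ends of the path at ωB97M-V/def2-TZVP//B3LYP-D3(BJ)/def2-SVP in the gas phase.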